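A forecaster working blind could see the structures, the bonds that change, the level and the medium, and could see no number from the calculation. The step as drawn is `C[C@@:1]1([CH:5]=O)[CH:3]=[CH:6][CH:7]=[C:8]1C1CC1>>C[C:1]1=[CH:3][CH:6]=[CH:7][C@:8]1(C1CC1)[CH:5]=O`. As drawn, from left to right, this step is a [1,5]-sigmatropic shift of an acyl group around a cyclopentadiene ring.

The ring of the reactant has five carbons, and its two double bonds are separated by one single bond. In the reactant, C1 holds the methyl group and the formyl group, whose carbonyl carbon is C5. C8 holds the cyclopropyl group and is a double-bonded ring carbon. C1 and C8 are neighbours in the ring, so the formyl group moves to the adjacent ring carbon. C5-C1 breaks and C5-C8 forms. C1-C3 and C7-C6 rise to double bonds, while C6-C3 and C8-C7 drop to single bonds. In the product, C8 bears the cyclopropyl group and the formyl group, and C1 keeps the methyl group.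

The forecaster thought that an acyl group would be a good migrator in this shift. It reasoned that the carbonyl pi system could interact with the diene during the transfer. That interaction should stabilise a bridged transition state beyond what a saturated alkyl group could offer. A barrier below that of a methyl shift and above that of a hydrogen shift would be the consequence. The forecaster judged that the step would be close to thermoneutral or mildly uphill, since the product would place two groups on one ring carbon. Such a step should have a symmetric, central transition state. The forecaster pictured C5 bridging C1 and C8 through two long partial bonds of similar length. It reasoned that the breaking bond C5-C1 would be a little shorter than the forming bond C5-C8. The forecaster inferred one figure for the barrier and one for each bridging distance from this reasoning.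

The account now turns to the calculation, and the opening question is the height of the barrier. Barriers are counted from the minimum at the reactant end of the path; unless something else is named they are given in electronic energy, in the gas phase, at ωB97M-V/def2-TZVP//B3LYP-D3(BJ)/def2-SVP. In the calculation, the barrier in electronic energy above the minimum at the reactant end of the path in the gas phase, always with the saddle point and the minima on both sides as optimised at B3LYP-D3(BJ)/def2-SVP, comes to 14.1 kcal/mol at B3LYP-D3(BJ)/def2-SVP, 13.8 kcal/mol at M06-2X/6-311+G(d,p), 13.5 kcal/mol at M06-2X/def2-TZVP, 15.0 kcal/mol at ωB97X-D/def2-SVP and 14.9 kcal/mol at ωB97M-V/def2-TZVP. The blind forecast of 23.0 kcal/mol for the barrier in electronic energy above the minimum at the reactant end of the path at ωB97M-V/def2-TZVP//B3LYP-D3(BJ)/def2-SVP in the gas phase was 8.1 kcal/mol too high.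

The next question is where C5 stands relative to its two ring partners. The breaking bond C5-C1 starts from a C5-C1 distance of 1.54 Å at the reactant end of the path, and the optimised saddle point has a C5-C1 distance of 1.88 Å at the transition state. The forecast of 2.15 Å for C5-C1 was 0.27 Å too long. On the forming side, C5-C8 reaches a C5-C8 distance of 1.55 Å at the product end of the path, and the saddle point has a C5-C8 distance of 1.88 Å at the transition state. The forecast of 2.20 Å for C5-C8 was 0.32 Å too long. C5-C8 at the transition state, 1.88 Å, and C5-C1, 1.88 Å, are about the same.

Bond orders give a second view of the same structure. The bond orders are of Wiberg's kind, in the IAO basis and the charges are IAO charges, at B3LYP-D3(BJ)/def2-SVP. The two partial bonds carry a bond order of 0.43 for C5-C1 at the transition state and a bond order of 0.44 for C5-C8. Around the ring, the same structure shows a bond order of 1.29 for C1-C3 and a bond order of 1.44 for C7-C6. It also shows a bond order of 1.44 for C6-C3 and a bond order of 1.28 for C8-C7.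

Charges come next, for the three carbons that exchange a bond. The migrating carbon C5 carries a charge of 0.26 e on C5 at the reactant end of the path and a charge of 0.26 e on C5 at the transition state. The departure carbon C1 has a charge of -0.01 e on C1 at the reactant end of the path and a charge of 0.01 e on C1 at the transition state. The arrival carbon C8 has a charge of 0.02 e on C8 at the reactant end of the path and a charge of 0.00 e on C8 at the transition state.

The last question is how far the bonds have come along their change. C5-C1 has covered 55% of the way to its product bond order, and C5-C8 has covered 46% of the way to its product bond order. On average the two forming and breaking bonds stand at 50% of their change in bond order. Along the path the bonds change in one stage. The blind forecast that the transition state would be central holds: the saddle point is central.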